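In the reaction as drawn, `C[N:10]1[C:8](=[O:7])[C:5](=[O:1])[CH:6]=[C:4]1c1ccc(-c2ncco2)cc1>>C/[N:10]=[C:4](\c1ccc(-c2ncco2)cc1)[CH:6]=[C:5]=[O:1].[C-:8]#[O+:7]`, a methyl group sits on N10 and a para-disubstituted benzene ring sits on C4; that benzene ring also carries an oxazole ring, attached through the carbon between its oxygen and nitrogen. As drawn, from left to right, this step is a loss of carbon monoxide from a pyrrole-2,3-dione to an imidoylketene. The reactant contains a five-membered ring made of one nitrogen and four carbons. N10 is bonded to the amide carbonyl carbon C8, which bears O7. C8 is bonded to the ketone carbon C5, which bears O1. C5 is bonded to C6, the ring carbon that bears a hydrogen, C6 is double-bonded to C4, and C4 is bonded to N10. One product is the open-chain imidoylketene `C/[N:10]=[C:4](/[CH:6]=[C:5]=[O:1])c1ccc(-c2ncco2)cc1`, in which N10, C4, C6, C5 and O1 form an unbranched chain. The other product is carbon monoxide, `[C-:8]#[O+:7]`, drawn with a formal negative charge on C8 and a formal positive charge on O7. Two bonds break, N10-C8 and C8-C5, and these are the two ring bonds at C8. Neither product contains a bond between atoms that are unbonded in the reactant. N10-C4 rises to a double bond. C5-C6 rises to a double bond. C6-C4 drops to a single bond. C8-O7 rises to a triple bond. A reaction energy is the difference between the separate, relaxed molecules of the two sides; the geometries come from B3LYP-D3(BJ)/def2-SVP and stay the same at both levels; electronic energies in the gas phase are used throughout. The reaction energy of this step is 38.5 kcal/mol at B3LYP/def2-SVP, 41.9 kcal/mol at B3LYP-D3(BJ)/def2-SVP: the reaction energy shifts by +3.4 kcal/mol. Over 226 counted steps of this class, shifts run from +3.4 kcal/mol to +4.2 kcal/mol in eight cases of ten, with a median of +3.9 kcal/mol; among those counted, this step lies at the lower end of that span. With a further step of this class in hand, add 3.9 kcal/mol to the value at B3LYP/def2-SVP, and the result estimates its reaction energy at B3LYP-D3(BJ)/def2-SVP, allowing 0.5 kcal/mol, as far as that span reaches from the median; it is the shift's spread that the margin measures: how near either level comes to the true value is another matter. On this step: 38.5 kcal/mol plus 3.9 kcal/mol gives 42.4 kcal/mol; the calculation at B3LYP-D3(BJ)/def2-SVP has 41.9 kcal/mol, a gap of 0.5 kcal/mol, inside the margin. B3LYP-D3(BJ)/def2-SVP puts this step's reaction energy too high: on the same geometries ωB97M-V/def2-TZVP gives +30.8 kcal/mol.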